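In `C/[N:6]=[NH+:9]/[C-:2](C)N.[CH4:5]>>C[NH:6][NH:9][C:2](C)(N)[CH3:5]` the bonds to be made are C2-C5 and N6-H5, and the bond to be broken is C5-H5. A carbon-carbon bond forms, a hydrogen-nitrogen bond forms, a carbon-hydrogen bond breaks and a nitrogen-nitrogen double bond becomes a single bond: this step and the other members of its class, steps that start from two molecules, taken from a public data set and computed anew, share this pattern of bonds. The sorting looks at the changing bonds and at which of them share an atom, at nothing beyond in the molecules; the members hold up to 9 non-hydrogen atoms. The nitrogen-containing molecule is an open chain whose backbone runs from a methyl group through N6 and N9 to C2. N6 carries that methyl group and no hydrogen and is doubly bonded to N9. N9 bears one hydrogen and a formal positive charge and is singly bonded to C2. C2 bears a formal negative charge, a methyl group and an amino group, so the two charges stand on neighbouring atoms and the molecule as a whole is neutral. The other molecule is methane, with C5 as its carbon and H5 as one of its four hydrogens. C5-H5 breaks; C5 joins C2 and H5 joins N6, which places the two fragments of methane on the atoms that flank N9. The product is a neutral open chain in which C2 now bears two methyl groups, the amino group and N9, and N6 bears the former H5, its methyl group and N9. Gas phase, electronic energies, barriers from the separated molecules; the geometries come from B3LYP-D3(BJ)/def2-SVP. This step's barrier reads 38.4 kcal/mol at B3LYP/def2-SVP and 33.1 kcal/mol at B3LYP-D3(BJ)/def2-SVP, a move by -5.3 kcal/mol. The class's own record, 44 steps computed alike: a median move of -5.6 kcal/mol, eight of ten from -6.8 kcal/mol to -4.4 kcal/mol: this step lies inside that span. With the median of the class added, the barrier at B3LYP/def2-SVP met the one at B3LYP-D3(BJ)/def2-SVP within 1.2 kcal/mol in eight of ten or more of the counted steps; the same sum and allowance serve for a next step computed alike. If nothing is added, this step's barrier at B3LYP/def2-SVP is 5.3 kcal/mol off the one at B3LYP-D3(BJ)/def2-SVP; adding the median gives 32.8 kcal/mol and leaves 0.3 kcal/mol: within the allowance. This step belongs to the 44 steps counted.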